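`C[SiH:7](C)[CH2:5]/[CH:2]=[CH:3]/[N+](=O)[O-]`

Take the bonds to be made and broken at Si7, C3 and C5, and read them off the reaction as drawn: `C[SiH:7](C)[CH2:5]/[CH:2]=[CH:3]/[N+](=O)[O-]>>C[SiH:7](C)[C@H:3]([N+](=O)[O-])[CH:2]=[CH2:5]`. The step drawn here, read from left to right, is a 1,3-silyl shift of an allylsilane.

What is the reactant? It is a neutral open chain of three carbons, C5, C2 and C3, with a silicon atom at one end and a nitro group at the other. Si7 carries two methyl groups and one hydrogen, and its fourth bond goes to C5, a methylene carbon. C5 is joined by a single bond to C2. C2 and C3 share the double bond, drawn trans: C5 on C2 and the nitro group on C3 lie on opposite sides of it. Each of these two alkene carbons has one hydrogen. What about the nitro group? Its nitrogen, bonded to C3, has a formal positive charge, one of its two oxygens has a formal negative charge, and you see the group drawn alike on both sides of the arrow.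

Now count the changes. Which bond breaks? Si7-C5 breaks. Which one forms? Si7-C3 forms, between the silicon and the carbon that holds the nitro group. C5-C2 rises to a double bond, and C2-C3 drops to a single bond. What is new in the product? You have a terminal vinyl group made of C2 and C5, and C3 is now a saturated carbon bearing the silicon, the nitro group, the vinyl group and one hydrogen. C3 is a stereocentre, drawn with one definite configuration.

Both barriers are electronic energies in the gas phase, counted from the reactant at its lowest located minimum, on geometries from B3LYP-D3(BJ)/def2-SVP. At B3LYP-D3(BJ)/def2-SVP this step's barrier is 42.8 kcal/mol, at B3LYP-D3(BJ)/def2-TZVP 41.9 kcal/mol: a move by -0.9 kcal/mol. Eight of ten of the 138 steps of its class computed alike show a move between -1.6 kcal/mol and -0.9 kcal/mol, with a median of -1.3 kcal/mol: this step lies at the upper edge of that span. A next step of this class computed alike: its barrier at B3LYP-D3(BJ)/def2-SVP plus the class's median, give or take 0.4 kcal/mol, is what to expect at B3LYP-D3(BJ)/def2-TZVP: it held in eight of ten or more of these steps. On this step itself 42.8 kcal/mol with the median added gives 41.5 kcal/mol, 0.4 kcal/mol from the 41.9 kcal/mol at B3LYP-D3(BJ)/def2-TZVP: within that allowance; without the median added the miss is 0.9 kcal/mol; this step is one of the 138 steps counted.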